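Notes to self on the thiolate plus benzylic bromide step, `C[S-:2].Cc1ccc([CH2:6][Br:4])cc1>>Cc1ccc([CH2:6][S:2]C)cc1.[Br-:4]`.

Start with what the drawings show. The sulfur partner `C[S-]` is as plain as it gets: S2 carries one methyl group and the formal negative charge. The carbon partner `Cc1ccc([CH2:6][Br:4])cc1` has the reacting carbon C6 as a methylene group. C6 is bonded to two hydrogens, to Br4, and to a carbon of a benzene ring. The ring carries a methyl group at the position para to the carbon that holds C6. In the products, `C[S:2][CH2:6]c1ccc(C)cc1` has C6 bonded to S2, and Br4 has left as `[Br-]`, which now carries the negative charge. The ring and both methyl groups are drawn the same on both sides.

So the bookkeeping is short. S2-C6 forms. C6-Br4 breaks. Nothing else on the drawing changes.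

Questions to carry along the path. Where do the atoms stand near the reactant end of the stretch, and what is the energy there? Where along the stretch does the transition state lie, and how high is it? Does the whole change happen in one go or in separate stages? Where does each of the two bonds reach the midpoint of its change? What is left of the contact between C6 and Br4 near the product end?

Two conventions to pin down so I do not mix things up afterwards. On bond orders: by bond order is meant the Wiberg bond order in the IAO basis. On energies: energies are given in electronic energy at B3LYP-D3(BJ)/ma-def2-SVP (with p functions on hydrogen) in a conductor-like polarizable continuum model of acetonitrile, unless something else is named, and a barrier is counted from the complex of the two partners; the geometries were optimised in that medium too.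

Reactant end. The things to look at are the distance from the sulfur to the methylene carbon and the state of the bond to bromine: 3% into the stretch of the path in which the bonds change, the electronic energy at B3LYP-D3(BJ)/ma-def2-SVP (with p functions on hydrogen) in a conductor-like polarizable continuum model of acetonitrile stands at 1.4 kcal/mol above the complex of the two partners; S2-C6 is 3.26 Å long (bond order 0.05), C6-Br4 is 2.07 Å long (0.84).

Next thing to look for is the top of the profile. On its position, the transition state lies at 29% of the stretch of the path in which the bonds change. Judged by how far the bond changes have come, the transition state is early. For its height the calculation gives a barrier in electronic energy above the complex of the two partners at B3LYP-D3(BJ)/ma-def2-SVP (with p functions on hydrogen) in a conductor-like polarizable continuum model of acetonitrile that comes to 3.1 kcal/mol. Beside it, on the same geometries, stands a barrier in electronic energy above the complex of the two partners at ωB97M-V/def2-TZVP//B3LYP-D3(BJ)/ma-def2-SVP (with p functions on hydrogen) in a conductor-like polarizable continuum model of acetonitrile that comes to 8.0 kcal/mol. Worth noting both whenever I quote this step.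

On the shape of the change, along the path the bonds change in one stage. The midpoints go bond by bond. For the bond to sulfur, S2-C6 reaches half of its change at 54% of the stretch of the path in which the bonds change. For the bond to bromine, C6-Br4 reaches half of its change at 38% of that stretch.

Product end. Look again at the same two distances around C6, and at the energy relative to the starting complex: 76% into the stretch of the path in which the bonds change, the electronic energy at B3LYP-D3(BJ)/ma-def2-SVP (with p functions on hydrogen) in a conductor-like polarizable continuum model of acetonitrile stands at 11.8 kcal/mol below the complex of the two partners; S2-C6 is 2.33 Å long (bond order 0.73), C6-Br4 is 2.89 Å long (0.08).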